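How high is the barrier of this step, when one saddle point can be quoted as several different numbers?

Look at the drawing first: `c1ccc([C:3]#[N+:9][S-:4])cc1.c1coc(C[C:2]#[CH:6])n1>>c1ccc(-[c:3]2[n:9][s:4][c:2](Cc3ncco3)[cH:6]2)cc1`. A phenyl ring sits on C3, N9 stands between C3 and S4, and S4 ends the chain. On the alkyne, C6 carries one hydrogen. C2 carries a methylene group, and that group leads to an oxazole ring. Two bonds form: C3-C6 and S4-C2. The product is drawn with a new five-membered ring.

The step drawn here, read from left to right, is a 1,3-dipolar cycloaddition of a nitrile sulfide to an alkyne.

Before any calculation, here is the reasoning from the structures. The forecaster reasoned that nitrile sulfides were high-energy dipoles with a small gap. Such a dipole should face a low barrier. The forecaster thought the phenyl group on C3 would stabilise the dipole somewhat and raise the barrier slightly. The forecaster expected the unactivated alkyne to be a mediocre partner, and it reasoned that this would keep the barrier above the very lowest values. The forecaster reasoned that a weak dipole and an alkyne would give an aromatic ring with a strong new carbon-carbon bond and a carbon-sulfur bond. It expected the step to be strongly downhill for that reason.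

Now we can take the numbers one kind of energy at a time.

The setting, unless another is named: electronic energy, ωB97M-V/def2-TZVP//B3LYP-D3(BJ)/def2-SVP, the gas phase, with a barrier measured from the separated molecules.

The calculation gives a barrier of 10.7 kcal/mol in electronic energy above the separated molecules at ωB97M-V/def2-TZVP//B3LYP-D3(BJ)/def2-SVP in the gas phase.

The blind forecast of 10.0 kcal/mol for the barrier in electronic energy above the separated molecules at ωB97M-V/def2-TZVP//B3LYP-D3(BJ)/def2-SVP in the gas phase was 0.7 kcal/mol too low, which counts as a hit.

Include zero-point energy and the step has a barrier of 11.1 kcal/mol in electronic energy with zero-point energy above the separated molecules at ωB97M-V/def2-TZVP//B3LYP-D3(BJ)/def2-SVP in the gas phase. Enthalpy is the next kind, with a barrier of 11.0 kcal/mol in enthalpy above the separated molecules at ωB97M-V/def2-TZVP//B3LYP-D3(BJ)/def2-SVP in the gas phase.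

Free energy is a further stage, and here the step shows a barrier of 22.8 kcal/mol in free energy (harmonic, 1 atm) above the separated molecules at ωB97M-V/def2-TZVP//B3LYP-D3(BJ)/def2-SVP in the gas phase. Going from electronic energy to free energy (harmonic, 1 atm) at B3LYP-D3(BJ)/def2-SVP in the gas phase raises the barrier, counted from the separated molecules, by 12.1 kcal/mol.

The treatment of low modes after Grimme gives each vibration an entropy between that of a harmonic oscillator and that of a free rotor, closer to the rotor the softer the vibration, while zero-point energy and enthalpy stay harmonic. That treatment leaves the step with a barrier of 24.2 kcal/mol in free energy (low modes after Grimme, 1 atm) above the separated molecules at ωB97M-V/def2-TZVP//B3LYP-D3(BJ)/def2-SVP in the gas phase.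

The standard state is the remaining choice. In the harmonic treatment the step then has a barrier of 20.9 kcal/mol in free energy (harmonic, 1 M) above the separated molecules at ωB97M-V/def2-TZVP//B3LYP-D3(BJ)/def2-SVP in the gas phase. With the low modes after Grimme it has a barrier of 22.3 kcal/mol in free energy (low modes after Grimme, 1 M) above the separated molecules at ωB97M-V/def2-TZVP//B3LYP-D3(BJ)/def2-SVP in the gas phase.

Where does the step lead? The path ends with a -79.1 kcal/mol reaction energy in electronic energy between the minima at the two ends of the path at ωB97M-V/def2-TZVP//B3LYP-D3(BJ)/def2-SVP in the gas phase. A second value is a -71.1 kcal/mol reaction energy in electronic energy between the minima at the two ends of the path at B3LYP-D3(BJ)/def2-SVP in the gas phase. The separate molecules give a -87.1 kcal/mol reaction energy in electronic energy between the separate, relaxed molecules of the two sides at ωB97M-V/def2-TZVP//B3LYP-D3(BJ)/def2-SVP in the gas phase.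

The blind forecast of -72.0 kcal/mol for the reaction energy in electronic energy between the separate, relaxed molecules of the two sides at ωB97M-V/def2-TZVP//B3LYP-D3(BJ)/def2-SVP in the gas phase was 15.1 kcal/mol too high.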